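`[cH:6]1[c:10]([c:4]([O:2]C)ccc1)-[n:9]1[cH:1]cc[c:7]1[CH2:8]N1CCN(CC1)C`

Start at N9-C10, the bond that carries the whole motion in this molecule: `[cH:6]1[c:10]([c:4]([O:2]C)ccc1)-[n:9]1[cH:1]cc[c:7]1[CH2:8]N1CCN(CC1)C`. N9 belongs to a pyrrole ring and C10 to a benzene ring, and this single bond is the only link between the two rings. The motion is the passage of two joined aromatic rings through a common plane. Both end points share one drawing, and every bond stays in place along the path. Behind both energies and geometries stands a neural network potential named OrbMol v2.

Now the neighbours of the axis, read atom by atom off the drawing. Next to the axis, C1 bears a hydrogen, C7 bears a methylene carbon, C6 bears a hydrogen and C4 bears a methoxy group. That methylene carbon holds H8 and joins a piperazine ring through one ring nitrogen, and the opposite ring nitrogen holds a methyl group. O2 is the methoxy oxygen. Note to self, keep the labels straight: H1 goes with C1 and H6 goes with C6. The remaining positions on both aromatic rings hold hydrogen atoms.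

The drawing leaves several things open. Which atoms face each other when the rings pass? How far is one ring turned against the other at each end of the path, and how far at the top? How near do H8 and H6 come, and how near do H1 and O2 come? Does the angle at N9 open, and does the axis bond stretch? How high does the barrier lie, and do the two minima sit level?

Geometry first. In the flat form C7 lines up with C6, and C1 with C4. A second flat form, C7 beside C4, was left out. Before the turn the twist of one ring against the other is about 75°, at the transition state 2°, after the turn about 75°. The potential was built to copy ωB97M-V with def2-TZVPD. The torsion angle C7-N9-C10-C4 measures 180° at the saddle point. Where C7 passes C6, the nearest approach is H8···H6 at 1.91 Å. At the transition state, where C1 meets C4, H1···O2 is down to 1.98 Å. At the saddle point the angle C7-N9-C10 comes to 128°; it is 125° before the turn and 125° after the turn. N9-C10 passes from 1.42 Å before the turn to 1.43 Å at the saddle point and to 1.42 Å after the turn.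

Now the energies. The zero is the starting minimum, in gas-phase electronic energy, if nothing else is said. The turn costs a barrier of 12.1 kcal/mol in electronic energy. The barrier comes from a single initial conformer. The same motion carries a free energy barrier of 13.4 kcal/mol at 298 K (low modes after Grimme). The second minimum sits 1.6 kcal/mol above the first in electronic energy. The free energy of the step at 298 K comes to 1.0 kcal/mol. That leaves 10.5 kcal/mol in electronic energy for the reverse step.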